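The forecaster reasoned at first sight that the substituents on the reacting carbons should decide this step. What has to be read off before anything else is the step itself: `CC(=O)/[CH:4]=[N+:2](\C)[CH2-:8].FC(F)(F)[C:6]#[CH:3]>>CC(=O)[C@@H:4]1[N:2](C)[CH2:8][CH:3]=[C:6]1C(F)(F)F`. The step drawn here, read from left to right, is a 1,3-dipolar cycloaddition of an azomethine ylide to an alkyne. Partner A is `[CH2-:8]/[N+:2](C)=[CH:4]/C(C)=O`, which bears N2, C4 and C8, and partner B is `[CH:3]#[C:6]C(F)(F)F`, which bears C3 and C6. Two bonds form, C4-C6 and C8-C3. As drawn, N2 bears the positive charge and C8 the negative one. C4 carries the acetyl group and C8 two hydrogens, while C6 carries the trifluoromethyl group and C3 a single hydrogen. C6-C3 is drawn triple in partner B and double in the product, and N2-C4 is drawn double in partner A and single in the product.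

What would each end bring to these new bonds? The forecaster reasoned that the acetyl group should pull electron density away from C4 and leave that end less nucleophilic. It expected the bare methylene end at C8 to carry the larger share of the nucleophilic character. On partner B the trifluoromethyl group should withdraw from C6, and that should leave the terminal carbon C3 as the more electrophilic site. The forecaster concluded that C8-C3 should be clearly shorter at the transition state than C4-C6. It reasoned that C4-C6 would be held back because it pairs the two substituted carbons.

And how high should the climb be? The forecaster judged partner A a high-lying, strongly nucleophilic dipole and partner B strongly electron-poor. It inferred that the frontier-orbital gap should be small and that the barrier should be low. It expected a large exothermicity as well. A low barrier and a large exothermicity should place the transition state early, with both forming bonds still long.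

Each of these claims needs its own number, so what do the frontier orbitals of the separate partners look like? In the calculation partner A has the HOMO of partner A at -5.2 eV at B3LYP-D3(BJ)/def2-SVP, and partner B has the LUMO of partner B at -0.3 eV at B3LYP-D3(BJ)/def2-SVP. The opposite pairing sets the HOMO of partner B at -8.9 eV at B3LYP-D3(BJ)/def2-SVP against the LUMO of partner A at -1.5 eV at B3LYP-D3(BJ)/def2-SVP. The gap from the HOMO of partner A to the LUMO of partner B at B3LYP-D3(BJ)/def2-SVP, 4.9 eV, is smaller than the gap from the HOMO of partner B to the LUMO of partner A at B3LYP-D3(BJ)/def2-SVP, 7.4 eV.

Is there a genuine saddle point between the partners and the ring? The optimised structure has a single imaginary frequency of 243i cm-1, and along the path the bonds change in one stage.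

Now the distances: how far apart do the carbons of each forming bond stand at that saddle point? Between the two substituted carbons the optimised structure has C4-C6 at 2.58 Å at the transition state, and the forecast of 2.45 Å for C4-C6 was 0.13 Å too short, which counts as a hit. At the methylene end the same structure has C8-C3 at 2.41 Å, and the forecast of 2.18 Å for C8-C3 was 0.23 Å too short. A scale is still missing, since a distance means little until one knows where it is heading. The path ends with C4-C6 at 1.55 Å at the product end of the path and C8-C3 at 1.51 Å.

How far have the bonds come, and how much charge has moved? Both questions need a definition. By bond order is meant the Wiberg bond order in the IAO basis, by charge the IAO charge, at B3LYP-D3(BJ)/def2-SVP. Between the partners, partner A has given up 0.16 e of charge at the transition state, and partner B has taken up 0.16 e of charge at the transition state. The forming bonds stand at a C4-C6 bond order of 0.16 at the transition state and a C8-C3 bond order of 0.22. The bonds already present in the partners have to be checked too, and the saddle point has a C6-C3 bond order of 2.63 and a C8-N2 bond order of 1.42. Set against the whole path, C4-C6 has made 15% of its change in bond order, and C8-C3 has made 19% of its change in bond order. The two forming bonds have made 17% of their change in bond order on average; the blind forecast that the transition state would be early holds: this is an early transition state.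

That leaves the energies, and for those the convention has to be stated: unless something else is named, an energy here is an electronic energy at PBE0-D3(BJ)/def2-TZVP on geometries from B3LYP-D3(BJ)/def2-SVP in the gas phase and a barrier is counted from the separated molecules. The step as a whole has a reaction energy of -81.6 kcal/mol between the separate, relaxed molecules of the two sides, in electronic energy at PBE0-D3(BJ)/def2-TZVP//B3LYP-D3(BJ)/def2-SVP in the gas phase. For the saddle point there are two heights to ask about, and the one from the complex has to be named with care: the calculation gives a barrier that comes to 2.1 kcal/mol above the complex of the two partners, in electronic energy at PBE0-D3(BJ)/def2-TZVP//B3LYP-D3(BJ)/def2-SVP in the gas phase. From the usual starting point the step has a barrier that comes to -1.6 kcal/mol above the separated molecules, in electronic energy at PBE0-D3(BJ)/def2-TZVP//B3LYP-D3(BJ)/def2-SVP in the gas phase, and the blind forecast of 8.0 kcal/mol for the barrier in electronic energy above the separated molecules at PBE0-D3(BJ)/def2-TZVP//B3LYP-D3(BJ)/def2-SVP in the gas phase was 9.6 kcal/mol too high. Counted from the separated molecules this barrier is negative: the two first bind to a complex 3.7 kcal/mol below them, and the saddle point still lies below where they started.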